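`Cl[C:4]#[N+:1][N-:9]c1ccccc1.CC(=O)O[CH:8]=[CH2:3]`

What happens to the barrier of this ring-forming addition when the acetoxy group on C8 of the alkene partner is exchanged for a cyclopropyl group?

In `Cl[C:4]#[N+:1][N-:9]c1ccccc1.CC(=O)O[CH:8]=[CH2:3]>>CC(=O)O[C@@H:8]1[N:9](c2ccccc2)[N:1]=[C:4](Cl)[CH2:3]1` the partner `Cl[C:4]#[N+:1][N-:9]c1ccccc1` reacts at its two ends: C4 bears the chlorine and N9 bears the phenyl group, with N1 between them. The alkene `[CH2:3]=[CH:8]OC(C)=O` has a bare methylene end, C3, and a substituted end, C8, which carries the acetoxy group through its oxygen. The other member is `Cl[C:4]#[N+:1][N-:9]c1ccccc1.C1CC1[CH:8]=[CH2:3]>>Cl[C:4]1=[N:1][N:9](c2ccccc2)[C@H:8](C2CC2)[CH2:3]1`, where `[CH2:3]=[CH:8]C1CC1` has a cyclopropyl group on that same C8. The bonds C4-C3 and N9-C8 form, C3-C8 drops to a single bond, N1-C4 drops from a triple to a double bond, and a ring of five atoms closes. The varied group therefore sits directly on an atom that gains a bond.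

The forecaster reasoned that the chlorine would make C4 the electrophilic end and that C8 would carry a partial positive charge. From the structures one would expect the barrier to hang chiefly on how well the group on C8 would stabilise that charge. The forecaster reasoned that the acetyl part would pull the oxygen lone pair into the ester and leave only weak donation to C8. It reasoned that the cyclopropyl ring would donate through its bent bonds and should serve C8 better than an acylated oxygen. The forecaster expected the cyclopropyl member to have the lower barrier and put a figure on the gap.

What follows is electronic energy at ωB97M-V/def2-TZVP on geometries from B3LYP-D3(BJ)/def2-SVP in the gas phase, with each barrier counted from the separated molecules, wherever nothing else is named. As to direction, the blind forecast that the cyclopropyl member would have the lower barrier does not hold: the barrier in electronic energy above the separated molecules at ωB97M-V/def2-TZVP//B3LYP-D3(BJ)/def2-SVP in the gas phase for the acetoxy member, -0.1 kcal/mol, is lower than that for the cyclopropyl member, 1.0 kcal/mol. The blind forecast of 1.5 kcal/mol for the gap by which the cyclopropyl member would lie below the other, both barriers taken in electronic energy above the separated molecules at ωB97M-V/def2-TZVP//B3LYP-D3(BJ)/def2-SVP in the gas phase, came out 2.6 kcal/mol too large. For the one change made at C8, the barrier in electronic energy above the separated molecules at ωB97M-V/def2-TZVP//B3LYP-D3(BJ)/def2-SVP in the gas phase of the acetoxy member lies 1.1 kcal/mol below that of the cyclopropyl member.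

In each transition state the reacting atoms form a ring of five atoms. The varied group stands on C8. The bond to look at next is N9-C8, and with it C4-C3. The optimised structures have 2.38 Å for C4-C3 and 2.61 Å for N9-C8 at the transition state of the acetoxy member, against 2.42 Å for C4-C3 and 2.64 Å for N9-C8 at the transition state of the cyclopropyl member. By bond order is meant the Wiberg bond order in the IAO basis, at B3LYP-D3(BJ)/def2-SVP. The two members are about the same in the N9-C8 distance, the share of its change in bond order that C4-C3 has made and the share of its change in bond order that N9-C8 has made, all at the transition state. For the remaining distance, C4-C3 at the transition state of the acetoxy member, 2.38 Å, is shorter than that bond at the transition state of the cyclopropyl member, 2.42 Å. Along the path, the transition state is early in both members.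

The step ends at the closed ring, `CC(=O)O[C@H]1CC(Cl)=NN1c1ccccc1` in the acetoxy member and `ClC1=NN(c2ccccc2)[C@H](C2CC2)C1` in the cyclopropyl member. For these two ends, the reaction energy in electronic energy between the separate, relaxed molecules of the two sides at ωB97M-V/def2-TZVP//B3LYP-D3(BJ)/def2-SVP in the gas phase for the acetoxy member, -80.7 kcal/mol, is lower than that for the cyclopropyl member, -77.2 kcal/mol. Finally, the barrier in electronic energy above the separated molecules at B3LYP-D3(BJ)/def2-SVP in the gas phase for the acetoxy member, -5.1 kcal/mol, is lower than that for the cyclopropyl member, -3.4 kcal/mol.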